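`O=[C:2]1[N:6]=[C:3](O)O[CH2:1]1`

Four atoms carry the whole change in this step: C1, C2, N6 and C3, which form a ring of four reacting atoms at the saddle point. In the reactant `O=[C:2]1[N:6]=[C:3](O)O[CH2:1]1` the methylene carbon C1 is bonded to the carbonyl carbon C2, C2 to N6, and N6 is drawn with a double bond to C3, the carbon that also bears the hydroxyl group and the ring oxygen. In the product `O=[C:2]=[N:6][C:3]1(O)O[CH2:1]1` C1 has changed partners. C1-C2 breaks and C1-C3 forms, so the methylene group, the ring oxygen and C3 now make up a three-membered ring. C3-N6 drops to a single bond, C2-N6 rises to a double bond, and C2 ends as the central carbon of an isocyanate group hanging from C3.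

The written reaction is `O=[C:2]1[N:6]=[C:3](O)O[CH2:1]1>>O=[C:2]=[N:6][C:3]1(O)O[CH2:1]1`. The saddle point and the minima on either side of it were optimised at B3LYP-D3(BJ)/def2-SVP in the gas phase; every other level treated below is a single point on those structures. Two questions are open. How high is the barrier for moving a carbon from C2 to C3 across this ring of reacting atoms? And how far does the number differ from one level to another for this one saddle point?

A convention is needed for the energies: barriers are counted from the minimum at the reactant end of the path; unless something else is named they are given in electronic energy, in the gas phase, at B3LYP-D3(BJ)/def2-SVP. For the climb itself, with the saddle point and the minima on both sides kept as optimised at B3LYP-D3(BJ)/def2-SVP, the barrier in electronic energy above the minimum at the reactant end of the path in the gas phase comes to 76.7 kcal/mol at B3LYP-D3(BJ)/def2-SVP, 76.7 kcal/mol at B3LYP/def2-SVP, 76.4 kcal/mol at M06-2X/def2-TZVP and 76.9 kcal/mol at ωB97M-V/def2-TZVP.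

The reaction energies deserve separate mention. The geometry's own level yields a 30.5 kcal/mol reaction energy in electronic energy between the minima at the two ends of the path at B3LYP-D3(BJ)/def2-SVP in the gas phase. Leaving out the dispersion term, one obtains a 30.0 kcal/mol reaction energy in electronic energy between the minima at the two ends of the path at B3LYP/def2-SVP//B3LYP-D3(BJ)/def2-SVP in the gas phase. The next level returns a 29.1 kcal/mol reaction energy in electronic energy between the minima at the two ends of the path at M06-2X/def2-TZVP//B3LYP-D3(BJ)/def2-SVP in the gas phase. The remaining one has a 31.6 kcal/mol reaction energy in electronic energy between the minima at the two ends of the path at ωB97M-V/def2-TZVP//B3LYP-D3(BJ)/def2-SVP in the gas phase.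

What remains is the size of each shift in the barrier against the geometry's own level, taken in the same order of levels. As for the dispersion term, at B3LYP-D3(BJ)/def2-SVP, in electronic energy, the D3(BJ) dispersion term moves the barrier, counted from the minimum at the reactant end of the path, by 0.0 kcal/mol, which counts as about the same. Then, set against B3LYP-D3(BJ)/def2-SVP, M06-2X/def2-TZVP//B3LYP-D3(BJ)/def2-SVP moves the barrier, counted from the minimum at the reactant end of the path, by 0.3 kcal/mol, which counts as about the same, both in electronic energy in the gas phase. Finally, set against B3LYP-D3(BJ)/def2-SVP, ωB97M-V/def2-TZVP//B3LYP-D3(BJ)/def2-SVP moves the barrier, counted from the minimum at the reactant end of the path, by 0.2 kcal/mol, which counts as about the same, both in electronic energy in the gas phase.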